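`C[N+:2](=[CH2:3])[CH-:10]/[CH:7]=[C:9](/c1cccc(F)c1)[CH3:4]`

The bond H4-C3 has to be made and the bond H4-C4 broken to pass across `C[N+:2](=[CH2:3])[CH-:10]/[CH:7]=[C:9](/c1cccc(F)c1)[CH3:4]>>C[N:2]([CH3:3])/[CH:10]=[CH:7]\[C:9](c1cccc(F)c1)=[CH2:4]`.

The step drawn here, read from left to right, is a [1,6] shift of hydrogen from a methyl group, cis to the dipole on the far carbon of the vinyl group, to the methylene end of a vinyl azomethine ylide, giving an N-methyl-1-aminodiene.

What stands on the left? The molecule `[CH2:3]=[N+:2](C)[CH-:10]/[CH:7]=[C:9](\[CH3:4])c1cccc(F)c1` is neutral overall and carries two formal charges, plus on N2 and minus on C10. N2 also bears a methyl group, and its double bond runs to C3, a methylene carbon with two hydrogens. C9 bears a fluorophenyl group, with the fluorine meta to C9, and also C4, a methyl carbon whose three hydrogens include H4.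

What stands on the right? The molecule `[CH2:4]=[C:9](/[CH:7]=[CH:10]\[N:2](C)[CH3:3])c1cccc(F)c1` carries no formal charge on any atom. C3 is now a methyl carbon with three hydrogens, the former H4 among them, and C4 is a methylene carbon with two. Across C7-C10, N2 and C9 stand cis as drawn.

Which other bonds change in the drawing? N2-C3 drops to a single bond, and C9-C7 drops to a single bond. C7-C10 rises to a double bond, and C4-C9 rises to a double bond.

The class is one in which one molecule becomes another; a single level serves throughout, B3LYP-D3(BJ)/def2-SVP in the gas phase, for geometries and harmonic frequencies too; the two reaction energies told here are taken between the reactant and the product, each at its lowest located minimum, as the product side's energy less the reactant side's.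

The correction of this step is +0.9 kcal/mol: its reaction energy is -18.1 kcal/mol in electronic energy and -17.2 kcal/mol with zero-point energy.

Every vibration keeps some energy even at absolute zero, its zero-point energy, and the correction is the change of that energy; as many molecules leave as entered, and what changes is how stiff the vibrations are.

Whatever the class, over 17,607 computed steps in which one molecule becomes another, the largest with 26 non-hydrogen atoms, the correction has a median of 0.0 kcal/mol, and four in five lie between -0.9 kcal/mol and +1.9 kcal/mol; so the rule by the count of molecules reads, for a step of no known class: its electronic reaction energy unchanged, with 1.9 kcal/mol as the margin.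

For the 127 steps counted in this class alone the correction has a median of +1.0 kcal/mol and spans +0.6 kcal/mol to +1.6 kcal/mol in four cases of five; this step's own correction lies inside that range.

On a further step of the class the estimate of the reaction energy with zero-point energy is its electronic reaction energy plus 1.0 kcal/mol, with a margin of 0.6 kcal/mol, and at least four in five of the counted corrections lie that near the median; neither margin says how accurate a reaction energy is at this level: each measures the spread of the correction; the class's margin, 0.6 kcal/mol, is more than half of its median correction's 1.0 kcal/mol: the class's rule tells the sign of the correction rather than its size.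

Worked on this step, the rule by the count of molecules keeps -18.1 kcal/mol; the calculation has -17.2 kcal/mol; the two lie 0.9 kcal/mol apart, inside the count's margin of 1.9 kcal/mol.

The class's rule, worked likewise: -18.1 kcal/mol plus 1.0 kcal/mol gives -17.1 kcal/mol, and that lies 0.1 kcal/mol from the computed -17.2 kcal/mol, inside the class's margin of 0.6 kcal/mol; here the class's rule comes nearer.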